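`C[C@@H:8]1O[C:6](N)=[CH:9][C:1]1=[O:2]`

The bonds that change lie in a ring of four atoms, C8, C1, C9 and C6, and this ring is the frame of the whole step. The reactant `C[C@@H:8]1O[C:6](N)=[CH:9][C:1]1=[O:2]` is a five-membered ring built from these four carbons and one oxygen. C8 carries a methyl group and is joined to the ring oxygen and to the carbonyl carbon C1. C1 bears O2 and is joined to C9. C9 is drawn with a double bond to C6, and C6 carries the amino group and is itself joined to the ring oxygen. The product `C[C@@H:8]1O[C@@:6]1(N)[CH:9]=[C:1]=[O:2]` keeps the ring oxygen between C8 and C6 but has C8 bonded directly to C6, so a three-membered ring of C8, C6 and oxygen results. The bond C8-C1 breaks, and the bond C8-C6 forms. With C8 gone from C1, the bond C1-C9 rises to a double bond, and C6-C9 drops to a single bond. C1 then stands in a chain with a double bond on either side, one to C9 and one to O2. In effect C8 moves across the four-atom ring from C1 to C6, while its link to oxygen stays as drawn.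

Three questions are open. Where do the atoms stand, and what is the energy, at the two ends of the stretch in which the bonds change? Where on that stretch does the transition state lie? How high is the barrier?

Two conventions are needed for the answers: bond orders are Wiberg bond orders in the IAO basis and charges are IAO charges; and energies are given in electronic energy at B3LYP-D3(BJ)/def2-SVP in the gas phase, unless something else is named, and a barrier is counted from the minimum at the reactant end of the path.

The thing to look at near the reactant end is the pair of distances from C8, one to the carbon it is leaving and one to the carbon it is going to. In the calculation, 1% into the stretch of the path in which the bonds change, the electronic energy at B3LYP-D3(BJ)/def2-SVP in the gas phase stands at 37.9 kcal/mol above the minimum at the reactant end of the path; C8-C6 is 2.15 Å long (bond order 0.01), C8-C1 is 1.74 Å long (0.83).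

Each of the two bonds can then be asked where its own change reaches the midpoint. For the bond to the carbonyl carbon, C8-C1 reaches half of its change at 47% of the stretch of the path in which the bonds change. For the bond that closes the three-membered ring, C8-C6 reaches half of its change at 63% of that stretch.

The next question is the place of the saddle point on the same scale. According to the computed path, the transition state lies at 61% of that stretch, and judged by how far the bond changes have come, the transition state is central. As for the form of the profile, the path has a single stage.

The height of that saddle point is the barrier of the step. The path's own level yields a barrier of 76.6 kcal/mol in electronic energy above the minimum at the reactant end of the path at B3LYP-D3(BJ)/def2-SVP in the gas phase. A single-point energy on the same geometries gives a barrier of 76.6 kcal/mol in electronic energy above the minimum at the reactant end of the path at ωB97M-V/def2-TZVP//B3LYP-D3(BJ)/def2-SVP in the gas phase.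

What remains is the product end, where the same two distances from C8 are to be read again, along with the energy that the molecule still holds there. Near the close of the stretch, 95% into the stretch of the path in which the bonds change, the electronic energy at B3LYP-D3(BJ)/def2-SVP in the gas phase stands at 62.8 kcal/mol above the minimum at the reactant end of the path; C8-C6 is 1.56 Å long (bond order 0.84), C8-C1 is 2.44 Å long (0.04).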